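`CO[C@@H](Cc1ccc(F)cc1)C[C:1](CCc1ccccc1)=[O:4].[IrH+:7]<-1<-2<-3<-4<-5(<-[c]6(C)[c]4(C)[c]3(C)[c]1([c-]26C)C)[O:5]CC[NH:3]5C`

The methyl-bearing carbon ring, the bridge from O5 to N3 on the metal, the fluorobenzyl group, the methoxy group and the phenylethyl chain all stay in place on both sides, and that is where the answer to your question begins.

Here is the whole step: `CO[C@@H](Cc1ccc(F)cc1)C[C:1](CCc1ccccc1)=[O:4].[IrH+:7]<-1<-2<-3<-4<-5(<-[c]6(C)[c]4(C)[c]3(C)[c]1([c-]26C)C)[O:5]CC[NH:3]5C>>CO[C@@H](Cc1ccc(F)cc1)C[C@H:1](CCc1ccccc1)[OH:4].[Ir+:7]1<-2<-3<-4<-5(<-[c]6([c]2(C)[c]5([c]3(C)[c-]64C)C)C)[O:5]CC[N:3]1C`

The source of both geometries and energies is OrbMol v2, a neural network potential. Now to what you asked: what happens to the ketone at C1? What happens here is a transfer of two hydrogens, one from iridium and one from nitrogen, to a carbonyl group. As the drawing has it, C1-H7 and O4-H3 form, and Ir7-H7 and N3-H3 break. Look first at the organic partner. C1 carries the phenylethyl chain on its one side, and on its other side a methylene group leads to the stereocentre with the methoxy and fluorobenzyl groups. In the final drawing C1 is a stereocentre too, with a hydroxyl group on it.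

What sits on the metal? At the start Ir7 holds pentamethylcyclopentadienyl and an amino alkoxide. An ethylene bridge joins O5 to N3, and N3 also carries a methyl group. Does the complex carry a charge? The charges drawn on the metal and on its ring cancel, and the complex is neutral. Do the partners drift apart at either end? At the start and at the end the two molecules make up one complex.

Now follow the shape along the path. Ir7-H7 is 1.60 Å in the starting form and 1.86 Å at the top of the barrier, and N3-H3 is 1.02 Å in the starting form and 1.20 Å at the top of the barrier. Ir7-O5 is 2.08 Å in the starting form, 2.02 Å at the top of the barrier and 1.98 Å in the final form. How far along are the hydrogens at the saddle point? At the saddle point the hydride lies nearer to carbon than to the metal but still bridges both, and the proton is on the move. C1-H7 is 1.25 Å at the top of the barrier and 1.10 Å in the final form, and O4-H3 is 0.97 Å in the final form. The saddle-point length of O4-H3 is left out, as the method fixes it less well. At the top of the barrier the angle Ir7-H7-C1 comes to 151°, and the angle N3-H3-O4 is 169° at the top of the barrier. At the top of the barrier Ir7-N3 stands at 2.09 Å; it is 2.16 Å in the starting form and 1.93 Å in the final form. At the top of the barrier O4-C1 is 1.33 Å; it is 1.21 Å in the starting form and 1.42 Å in the final form.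

What does the climb cost? OrbMol v2 imitates ωB97M-V/def2-TZVPD, and a small network trained at that level on similar steps corrected the electronic energies. Zero-point energy is left out of the electronic energies, and a hydrogen moves in this step. The measure is gas-phase electronic energy, from the first minimum. The step needs a climb of 25.7 kcal/mol to the saddle point. One arrangement and conformer of the partners was followed, and a lower one may exist. Counted from the start, the final form is 8.1 kcal/mol higher, and the final form faces an activation barrier of 17.6 kcal/mol for the way back.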